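`c12c(cccc1)c[c:2]([cH:5]c2)[C:1](=[O:6])[N:7]([C@@H:4]1CCNC1)[CH:3]1CCCC1`

Look first at what flanks the moving part: N7 carries C3 of a cyclopentyl ring and C4 of a pyrrolidine ring, and C1 carries O6 and, through C2, a naphthalene ring. Here is the whole molecule: `c12c(cccc1)c[c:2]([cH:5]c2)[C:1](=[O:6])[N:7]([C@@H:4]1CCNC1)[CH:3]1CCCC1` The bond that turns is C1-N7.

The motion is a rotation around the carbon-nitrogen bond in a tertiary amide. The ring on C4 holds an amine nitrogen, and the ring on C3 is all carbon. The neural network potential OrbMol v2 yielded both geometries and energies.

A forecaster went first, with the kind of step, the drawing and a short note on the start in hand, and no number. The forecaster reasoned that the turn broke the donation of the N7 lone pair into the carbonyl, and took a simple dialkyl amide as the starting point for the barrier. Two things seemed to pull the barrier below that point: the naphthalene ring competed weakly for the carbonyl, and, above all, the branched carbons C3 and C4 crowded each other and the naphthalene ring in the ground state, a strain that twisting relieved. At the transition state the forecaster pictured N7 going pyramidal and C1-N7 stretching, with the bulky groups holding the stretch in check. The forms before and after the turn differed only in which ring faced O6, and the two rings seemed about equal in size, so the energy gap looked small. With C4 beside O6, the ring amine hydrogen seemed able to reach toward the oxygen, and that gentle attraction led the forecaster to commit to a small tilt toward the end.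

Now the calculation, starting with the shape. The side of O6 is held by C3 before the turn and by C4 after the turn. Before the turn the torsion O6-C1-N7-C3 is about 5°, at the saddle point 65°, after the turn about 160°. The dihedral angle O6-C1-N7-C4 is about -155° before the turn, -71° at the transition state and about -5° after the turn. At the saddle point both groups on N7 lean toward O6, one on each face of the carbonyl plane. Next, the bond itself. Before the turn C1-N7 is 1.37 Å, at the saddle point 1.43 Å, after the turn 1.36 Å. On the axis at the transition state the forecaster said 1.45 Å, which is 0.02 Å too long. The sum of the three bond angles at N7 reads about 345° at the saddle, against 357° before the turn and 359° after the turn. Then look past C1. The group joined through C1-C2 turns as well. The departure from flat about C1-C2 reads about 5° at the saddle point, against about 60° before the turn and about 45° after the turn. C1-C2 moves from 1.50 Å before the turn to 1.49 Å at the saddle point and to 1.50 Å after the turn.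

OrbMol v2 mimics ωB97M-V with def2-TZVPD. Now for the energy profile.

The measure is gas-phase electronic energy, from the first minimum, where nothing else is named. The turn costs a barrier of 9.4 kcal/mol in electronic energy. The barrier comes from one starting conformer. On the barrier in electronic energy the forecaster offered 13.5 kcal/mol, which is 4.1 kcal/mol too high. Only one of the two paths over the top was computed. The same step carries a free energy barrier of 8.9 kcal/mol at 298 K and one atmosphere (Grimme's treatment of low modes). The profile also holds 13.5 kcal/mol in electronic energy for the reverse step. The end lies 4.1 kcal/mol below the start in electronic energy. In free energy at 298 K the end lies at -4.0 kcal/mol against the start. The forecast of -0.5 kcal/mol for the end minus the start in electronic energy ended up 3.6 kcal/mol too high.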